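The bonds to make and break lie between the labelled atoms of `Br[C@@H:9]1[CH:2]=[CH:8][O:1]1>>Br/[CH:9]=[CH:2]\[CH:8]=[O:1]`: O1-C9, O1-C8, C2-C9 and C8-C2. The step drawn here, read from left to right, is a four-electron ring opening of a 2H-oxete. Start with the molecule on the left, `Br[C@@H:9]1[CH:2]=[CH:8][O:1]1`. It is a four-membered ring of three carbons and one oxygen, and going round the ring the atoms run O1, C8, C2, C9 and back to O1. C8 and C2 share the one ring double bond, and each of them bears a single hydrogen. O1 is an ether oxygen, joined to the alkene carbon C8 on one side and to the saturated carbon C9 on the other. C9 bears a bromine and a hydrogen, and it is the one stereocentre of the molecule, with the configuration as drawn. The bromine is the one substituent on the ring. On the right stands `[O:1]=[CH:8]/[CH:2]=[CH:9]\Br`, an open chain of three carbons with the oxygen at one end and the bromine at the other. Both sides hold the same atoms, so one molecule simply rearranges: nothing is added and nothing leaves. The O1-C9 bond breaks, and with that one cut the ring is open. O1-C8 rises to a double bond. C2-C9 rises to a double bond. C8-C2 drops to a single bond. The carbon-bromine bond stays in place, and so do the three carbon-hydrogen bonds. What is new on the right is an aldehyde group, with C8 bearing its hydrogen and its double bond to O1, and an alkene at C2-C9, with C9 bearing the bromine and a hydrogen, and with the bromine and C8 drawn on the same side of that double bond. Counted from the reactant at its lowest located minimum; in this class one molecule passes through the saddle point; all at B3LYP-D3(BJ)/def2-SVP in the gas phase, the geometries and harmonic frequencies too. Added here is the change in zero-point energy, the energy that a molecule's vibrations keep even at absolute zero. A correction of -1.8 kcal/mol leads from 30.3 kcal/mol in electronic energy to 28.5 kcal/mol with zero-point energy. In the 212 reactions counted for this class the median correction is -1.8 kcal/mol, four in five from -2.0 kcal/mol to -1.3 kcal/mol. For a further reaction of the class: its electronic barrier less 1.8 kcal/mol, margin 0.5 kcal/mol: enough in at least four of five counted reactions. Here: 30.3 kcal/mol less 1.8 kcal/mol leaves 28.5 kcal/mol, against 28.5 kcal/mol computed: 0.0 kcal/mol apart, inside the margin.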